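In `N1(CCCC([C@H]2[N:9](CCCC2)C)=C1)C(=O)C.[CH2:7](C=C)[Br:3]>>C=C[CH2:7][N@+:9]1(C)CCCC[C@H]1C1=CN(C(C)=O)CCC1.[Br-:3]`, N9 is the nitrogen of a saturated six-membered ring, and it carries a methyl group. The ring carbon next to N9 bears a second six-membered ring, attached through one carbon of a carbon-carbon double bond. The other end of that double bond is bonded to a ring nitrogen that carries an acetyl group. On the other partner, C7 is a methylene carbon that holds Br3 and a vinyl group. In kind, the step is a halide displacement at carbon by a tertiary amine. The bond N9-C7 forms and C7-Br3 breaks. N9 has three carbon neighbours in the substrate and four in the product, where it bears a formal positive charge, and bromide stands beside it as an anion. How high is the barrier of this step? What number does each kind of energy give, and what number does each zero give?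

Throughout, the measure is gas-phase electronic energy, from the separate molecules, except where stated. Both geometries and energies were computed with a neural network potential, OrbMol v2. In the calculation this step has a barrier of 18.3 kcal/mol, in electronic energy, above the separate molecules. The path was traced from one starting conformer.

Free energy comes next, and its low modes need a word. In the treatment after Grimme, the entropy of each vibration lies between that of a harmonic oscillator and that of a free rotor, closer to the rotor the softer the vibration, while zero-point energy and enthalpy stay harmonic. On the scale of free energy (low modes after Grimme, 298 K, 1 atm), the barrier from the separated molecules stands 15.0 kcal/mol above its value in electronic energy. The computed figure is a barrier of 33.3 kcal/mol, in free energy, above the separate molecules.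

From where is the barrier counted? Two reacting partners allow a second zero. On that count the same saddle point stands at a barrier of 27.4 kcal/mol, in electronic energy, above the complex of the two partners. Counting from the complex of the two partners instead of the separate molecules adds 9.1 kcal/mol to the electronic barrier. The matching figure for the other kind of energy is a barrier of 28.6 kcal/mol, in free energy, above the complex of both partners. The potential was trained to match ωB97M-V/def2-TZVPD.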